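Start with what sits around the four carbons that will react. In `[cH:10]1[cH:7][n:2][n:5][cH:9][n:8]1`, C9 stands between two ring nitrogens, N5 and N8, while C7 has one nitrogen, N2, and one carbon, C10, beside it. In `FC(F)(F)C(F)(F)[CH:11]=[CH2:4]`, C11 carries the pentafluoroethyl group and C4 is a plain methylene end. Drawn as a whole, the step is `[cH:10]1[cH:7][n:2][n:5][cH:9][n:8]1.FC(F)(F)C(F)(F)[CH:11]=[CH2:4]>>FC(F)(F)C(F)(F)[C@@H:11]1[C@H:9]2[N:5]=[N:2][C@H:7]([CH:10]=[N:8]2)[CH2:4]1`.

The step drawn here, read from left to right, is a Diels-Alder reaction of an azine with an alkene or allene.

Two bonds form, C7-C4 and C9-C11. In the drawn adduct, C4-C11 is a single bond, while N2-N5 and C10-N8 are double bonds. C7 and C9 are the two bridgeheads, linked by N2-N5 on one side, by C10-N8 on another and by C4-C11 on the third.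

From these groups the forecaster expected a high barrier. It reasoned that the fluorines should lower the filled orbital of the alkene, and that the stabilisation of the ring should still have to be paid for. The forecaster judged that the open end C4 would be the keener partner for C7. It concluded that C7-C4 would change first and that C9-C11 would trail behind. The forecaster argued that the nitrogen bridge would offer no stable zwitterion to pause at, so the path should run in one stage. A central transition state was also expected, with both new bonds partly made.

For the numbers from here on, unless something else is named, barriers are counted from the complex of the two partners and given in electronic energy, in the gas phase, at B3LYP-D3(BJ)/def2-SVP. Likewise, the bond orders are of Wiberg's kind, in the IAO basis.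

The atoms to watch along the path are C7 and C4 on one side, C9 and C11 on the other. At 24% of the stretch of the path in which the bonds change, the electronic energy at B3LYP-D3(BJ)/def2-SVP in the gas phase is 14.9 kcal/mol above the complex of the two partners, with C7-C4 at 2.42 Å (bond order 0.13), C9-C11 at 2.44 Å (0.12).

Where does the transition state lie? The transition state comes at 53% of the stretch of the path in which the bonds change. The same two pairs of atoms stand there as follows: at 53% of the stretch of the path in which the bonds change, the electronic energy at B3LYP-D3(BJ)/def2-SVP in the gas phase is 21.1 kcal/mol above the complex of the two partners, with C7-C4 at 2.11 Å (bond order 0.41), C9-C11 at 2.16 Å (0.38).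

The climb comes out as a 23.7 kcal/mol barrier at ωB97M-V/def2-TZVP//B3LYP-D3(BJ)/def2-SVP in the gas phase, in electronic energy, above the complex of the two partners. On the path itself the figure is a 21.1 kcal/mol barrier at B3LYP-D3(BJ)/def2-SVP in the gas phase, in electronic energy, above the complex of the two partners. The blind forecast of 30.0 kcal/mol for the barrier in electronic energy above the complex of the two partners at B3LYP-D3(BJ)/def2-SVP in the gas phase was 8.9 kcal/mol too high.

As for the place of the saddle point, the blind forecast that the transition state would be central holds: judged by how far the bond changes have come at the transition state, 42% on average (under 40% early, over 60% late), the transition state is central; the per cent of the stretch says where it lies on the way, which is another measure.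

Do C7-C4 and C9-C11 change together or one after the other? At the transition state, C7-C4 and C9-C11 are about equally far along. C7-C4 reaches half of its change at 58% of the stretch of the path in which the bonds change, and C9-C11 reaches half of its change at 60% of that stretch. The blind forecast that C7-C4 would change before C9-C11 along the path stays open: the calculation does not settle it.

The forecast that the path would run in one stage holds: the path has a single stage.

The path goes on beyond the point at 53% of the stretch of the path in which the bonds change: the energy there is still 32.5 kcal/mol above the minimum at the product end of the path. Overall the calculation gives a reaction energy of -11.4 kcal/mol at B3LYP-D3(BJ)/def2-SVP in the gas phase, in electronic energy, between the minima at the two ends of the path.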